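Study note on this step: `FC(F)(F)O/[CH:1]=[CH:6]/[CH2:7][O:2][C:9](C(Cl)(Cl)Cl)=[NH:3]>>FC(F)(F)O[C@H:1]([NH:3][C:9](C(Cl)(Cl)Cl)=[O:2])[CH:6]=[CH2:7]`.

The forecaster thought at once of the six atoms C1, C6, C7, O2, C9 and N3 as one cyclic array. As drawn, from left to right, this step is a [3,3]-sigmatropic rearrangement of an allylic imidate to an amide (the Overman type).

Reading the drawing for myself: the chain runs from C1 through C6, C7, O2 and C9 to N3, so its two ends are C1 and N3. C1 carries the trifluoromethoxy group, and C9 carries the trichloromethyl group. Both groups stay where they are on going to the product. C7 is bonded to O2 in the reactant and ends up as a methylene end in the product. C1 ends up carrying nitrogen, oxygen, C6 and one hydrogen. N3-C1 is the new bond and O2-C7 is lost. C9-O2 rises to a double bond, N3-C9 drops to a single bond, C7-C6 rises to a double bond and C6-C1 drops to a single bond.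

Then the groups, as a forecaster would weigh them from the structures alone. The forecaster reasoned that the trichloromethyl group would pull electron density away and make O2 a better leaving group. It reasoned that this should encourage the cleavage of O2-C7. The forecaster judged the trifluoromethoxy group on C1 to be the key feature. It argued that positive charge should build along the allyl fragment with the stretching of O2-C7. It thought that the oxygen on C1 could delocalize that charge, with the trifluoromethyl group damping its donor ability. The forecaster inferred a somewhat dissociative transition state, with bond breaking running ahead of bond making. The forecaster expected the same stabilization to lower the barrier. It expected a clearly downhill product, and that should place the transition state near the midpoint of the rearrangement. The forecaster concluded with a value for the barrier, a length for each of the two bonds and a central position.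

Now the calculation, beginning with the ring. At the transition state the reacting atoms form a ring of six atoms, in a chair shape.

Take the forming bond. The saddle point has an N3-C1 distance of 2.19 Å at the transition state. The forecast of 2.30 Å for N3-C1 proved 0.11 Å too long, which counts as a hit. The finished bond comes in at an N3-C1 distance of 1.44 Å at the product end of the path.

On the breaking side the path opens with an O2-C7 distance of 1.44 Å at the reactant end of the path. The optimised structure of the saddle point has an O2-C7 distance of 1.99 Å at the transition state. The forecast of 2.02 Å for O2-C7 proved 0.03 Å too long, which counts as a hit.

Height next. The setting, unless another is named: enthalpy, PBE0-D3(BJ)/def2-TZVP//B3LYP-D3(BJ)/def2-SVP, the gas phase, with a barrier measured from the reactant at its lowest located minimum. For this step the climb comes out as a 30.2 kcal/mol barrier at PBE0-D3(BJ)/def2-TZVP//B3LYP-D3(BJ)/def2-SVP in the gas phase, in enthalpy, above the reactant at its lowest located minimum. The blind forecast of 24.0 kcal/mol for the barrier in enthalpy above the reactant at its lowest located minimum at PBE0-D3(BJ)/def2-TZVP//B3LYP-D3(BJ)/def2-SVP in the gas phase proved 6.2 kcal/mol too low. Over the whole step the calculation arrives at a -20.0 kcal/mol reaction energy at PBE0-D3(BJ)/def2-TZVP//B3LYP-D3(BJ)/def2-SVP in the gas phase, in enthalpy, between the reactant and the product, each at its lowest located minimum.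

Now the electrons. By bond order is meant the Wiberg bond order in the IAO basis, by charge the IAO charge, at B3LYP-D3(BJ)/def2-SVP. The two bonds that form and break appear at the saddle point as N3-C1 with a bond order of 0.28 at the transition state and O2-C7 with a bond order of 0.35. The two bonds around C9 stand as C9-O2 with a bond order of 1.40 and N3-C9 with a bond order of 1.56. The three carbons C1, C6 and C7 are linked by C7-C6 with a bond order of 1.45 and C6-C1 with a bond order of 1.42.

Worth writing down for the two heteroatoms of the ring: for N3 the pair is N3 with a charge of -0.49 e at the reactant end of the path and N3 with a charge of -0.47 e at the transition state. For O2 the pair is O2 with a charge of -0.33 e at the reactant end of the path and O2 with a charge of -0.43 e at the transition state.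

Back to the two main bonds. N3-C1 stands at 28% of its change in bond order, and O2-C7 stands at 61% of its change in bond order. Set side by side, O2-C7 is further along than N3-C1 at the transition state. On average the two forming and breaking bonds stand at 44% of their change in bond order at the transition state. The measure of balance between them is a synchronicity of 0.63 at the transition state. On the form of the path, the path has a single stage. Last, the place of the saddle point along it. The blind forecast that the transition state would be central holds: this is a central transition state.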